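A single bond between two aromatic rings is the moving part of `c1[c:7]([CH2:8]C)[c:10]([cH:5]cc1)-[c:3]1[cH:9]cc(Cl)c2[c:2]1[cH:6]c(C(NC[C@H](N)C(=O)O)=O)[nH]2` (molecule A), where C10-C3 links a benzene ring carrying an ethyl group to the benzene portion of an indole. That indole also holds a chlorine atom on its benzene portion and, on its pyrrole ring, an amide whose nitrogen leads to an amino acid. The moving part of `c1n[cH:19][c:12](-[c:14]2[c:17]3c([nH][cH:13]2)ccc(C(=O)OC)[cH:18]3)[n:20]1[CH2:11]C` (molecule B) is C12-C14, which links an imidazole ring carrying an ethyl group on nitrogen to the pyrrole ring of an indole, and that indole holds a methyl ester on its benzene portion. Each shows the passage of two joined aromatic rings through a common plane. At both axes the drawings place an ethyl group on the unfused ring and an indole opposite it. The rings at the axis differ: two benzene rings meet in molecule A, whereas an imidazole ring meets a pyrrole ring in molecule B. OrbMol v2 (a neural network potential) gave both energies and geometries. Which atoms flank the first axis, and which edges meet when the rings pass through the plane? Around C10-C3 of molecule A, C7 bears a methylene carbon, C5 bears a hydrogen, C2 belongs to a fused ring and C9 bears a hydrogen. At the saddle point C7 of molecule A faces C9 and C5 faces C2, and at the saddle point the twist about C10-C3 of molecule A comes to 0°; it is about 70° at the start and about 70° at the end. Which atoms come nearest on those edges? Where C7 of molecule A passes C9, H8···H9 closes to 1.75 Å at the transition state, and at the saddle point, where C5 of molecule A meets C2, H5···H6 is down to 1.67 Å. The bond angle and the axis length complete the picture of that geometry. The angle C10-C3-C2 of molecule A reads 125° in the transition structure, against 121° at the start and 120° at the end. C10-C3 of molecule A reads 1.51 Å in the transition structure, against 1.49 Å at the start and 1.49 Å at the end. The potential imitates ωB97M-V with def2-TZVPD. The same questions apply to the second axis. Next to the axis of molecule B, C19 bears a hydrogen, N20 bears a methylene carbon, C13 bears a hydrogen and C17 belongs to a fused ring. Going through the plane brings N20 of molecule B past C13 and C19 past C17, and the twist about C12-C14 of molecule B reads 1° at the transition state, against about 90° at the start and about 50° at the end. Where N20 of molecule B passes C13, the nearest approach is H11···H13 at 2.02 Å, and on the edge where C19 of molecule B faces C17, the closest contact at the saddle point is H19···H18 at 1.96 Å. At the start the angle N20-C12-C14 of molecule B is 123°, at the saddle point 126°, at the end 125°. At the start C12-C14 of molecule B is 1.47 Å, at the saddle point 1.46 Å, at the end 1.46 Å. What does each passage cost? The zero is the starting form, with gas-phase electronic energy. The two profiles contain a climb of 16.0 kcal/mol to the saddle point for molecule A and a saddle point 3.2 kcal/mol above the start for molecule B. A single starting conformer stands behind each barrier. End minus start of molecule A comes to 0.2 kcal/mol, and the two count as level, while the step of molecule B ends 1.0 kcal/mol above its start. That step also includes a return barrier of molecule B of 2.2 kcal/mol. Molecule B passes over a barrier 12.8 kcal/mol lower than that of molecule A. Away from the axes, molecule A carries the chlorine atom and the amino acid amide, and molecule B the methyl ester, while the two indoles join their partners at different ring positions. The molecules differ in more than the groups next to the axis. The pairings of edges listed above define the two computed paths. One transition state was computed in each molecule, and more may exist.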